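What has to be made and broken to get from one side to the other in `[N-:1]=[N+:3]=[O:4].CC(C)(C)[CH:2]=[C:7](C)C>>CC(C)(C)[C@H:2]1[N:1]=[N:3][O:4][C:7]1(C)C`?

The bonds to make are O4-C7 and N1-C2, and both are new on the product side. The step drawn here, read from left to right, is a 1,3-dipolar cycloaddition of nitrous oxide to an alkene. On the left stand two separate molecules. Nitrous oxide is a chain of three atoms, N1, N3 and O4, drawn with two double bonds, a formal negative charge on N1 and a formal positive charge on N3. The alkene is an open chain whose double bond joins C2 and C7. C2 carries one hydrogen and a tert-butyl group, and C7 carries two methyl groups. Each new bond joins an end of the three-atom chain to one alkene carbon: N1 to the carbon with the tert-butyl group, O4 to the carbon with the two methyl groups. On the right stands one neutral molecule, a five-membered ring of C2, N1, N3, O4 and C7, with a double bond between N1 and N3. Of the double bonds drawn on the left, O4-N3 drops to a single bond and C7-C2 drops to a single bond. None of the drawn links is gone outright, and both formal charges have disappeared. C2, an alkene carbon on the left, is a stereocentre on the right, drawn with one defined configuration.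

A reaction energy is the difference between the separate, relaxed molecules of the two sides; the comparison is of electronic energies in the gas phase; the geometries come from B3LYP-D3(BJ)/def2-SVP and stay the same at both levels. At B3LYP/def2-SVP this step's reaction energy is -4.3 kcal/mol; at B3LYP-D3(BJ)/def2-SVP it is -10.8 kcal/mol: a shift of -6.5 kcal/mol. Over 152 counted steps of this class, the median shift is -5.1 kcal/mol and eight of ten fall between -6.3 kcal/mol and -3.9 kcal/mol; among those counted, this step lies under that span. As to a further step of the class, its reaction energy at B3LYP/def2-SVP less 5.1 kcal/mol stands for the one at B3LYP-D3(BJ)/def2-SVP, allowing 1.2 kcal/mol (how far that span reaches from its median); such a margin covers the move from one level to the other and says nothing of the error left at the second. Worked on this step, -4.3 kcal/mol less 5.1 kcal/mol makes -9.4 kcal/mol, where B3LYP-D3(BJ)/def2-SVP gives -10.8 kcal/mol, a gap of 1.4 kcal/mol, outside the margin.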